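`CC(C)[N:3]=[N+:7]=[N-:4].C[C:1]#[CH:6]`

You start with the ring of five atoms in which the bonds change: N3, N7 and N4 in one molecule, C1 and C6 in the other. Here is the reaction as drawn: `CC(C)[N:3]=[N+:7]=[N-:4].C[C:1]#[CH:6]>>CC(C)[n:3]1[n:7][n:4][cH:6][c:1]1C`. Which kind of step is this? The step drawn here, read from left to right, is a 1,3-dipolar cycloaddition of an azide to an alkyne.

Now read the left side atom by atom. N3 carries the isopropyl group and is drawn with a double bond to N7. N7 is the central nitrogen, with a formal plus charge, and it is drawn with a second double bond, to N4. N4 is the end nitrogen, with a formal minus charge. In the other molecule, C1 carries the methyl group, C6 carries the hydrogen, and C1-C6 is drawn as a triple bond.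

Next, read the right side against the left. You find N3 joined to C1 and N4 joined to C6, and those are the two new bonds, N3-C1 and N4-C6. N7 takes no new bond and stays between N3 and N4 in the ring. Every atom on the left reappears on the right, so the drawing shows nothing lost. C1 keeps its methyl group, N3 keeps its isopropyl group, and the two groups stand on neighbouring ring atoms.

One convention holds for everything that comes next: unless something else is named, an energy here is an electronic energy at B3LYP-D3(BJ)/def2-SVP in the gas phase and a barrier is counted from the complex of the two partners. A second one holds for the bonds: by bond order is meant the Wiberg bond order in the IAO basis.

Put your eye on the pairs N3 and C1, N4 and C6. 1% of the way along the stretch of the path in which the bonds change, the electronic energy at B3LYP-D3(BJ)/def2-SVP in the gas phase lies 12.1 kcal/mol above the complex of the two partners; N3-C1 measures 2.48 Å (bond order 0.07), N4-C6 measures 2.51 Å (0.07).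

Where does the transition state lie? The transition state comes at 29% of the stretch of the path in which the bonds change.

How high is it? The calculation finds a barrier of 19.3 kcal/mol in electronic energy above the complex of the two partners at B3LYP-D3(BJ)/def2-SVP in the gas phase. Right beside it stands a barrier of 23.7 kcal/mol in electronic energy above the complex of the two partners at ωB97M-V/def2-TZVP//B3LYP-D3(BJ)/def2-SVP in the gas phase.

Is this transition state early or late, judged by the forming bonds? At the transition state the two forming bonds stand, on average, at 22% of their change in bond order; under 40% counts as early and over 60% as late, so it is early; the per cent of the stretch measures something else, the place on the way. The path has a single stage.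

Now look again at N3-C1 and N4-C6. 49% of the way along the stretch of the path in which the bonds change, the electronic energy at B3LYP-D3(BJ)/def2-SVP in the gas phase lies 12.1 kcal/mol above the complex of the two partners; N3-C1 measures 2.03 Å (bond order 0.52), N4-C6 measures 1.90 Å (0.64). From the point at 49% of that stretch the energy has 81.6 kcal/mol yet to fall to the minimum at the product end of the path. The calculation gives the step a reaction energy that comes to -69.5 kcal/mol in electronic energy between the minima at the two ends of the path at B3LYP-D3(BJ)/def2-SVP in the gas phase.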